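`Br/[CH:9]=[CH:3]/[CH:8]=[CH2:4].O=C/[CH:7]=[CH:2]/Cl`

Let me take the bonds one at a time. C4-C2 forms. C9-C7 forms. Those are the two new bonds, and they join the diene `Br/[CH:9]=[CH:3]/[CH:8]=[CH2:4]` to its partner `O=C/[CH:7]=[CH:2]/Cl`. Inside the diene, C4-C8 drops to a single bond and C3-C9 drops to a single bond. Between them, C8-C3 rises to a double bond. In the other molecule, C2-C7 drops to a single bond. I check this against the product, `O=C[C@H:7]1[C@H:9](Br)[CH:3]=[CH:8][CH2:4][C@@H:2]1Cl`. Its ring holds C7, C9, C3, C8, C4 and C2. Bromine stays on C9, chlorine stays on C2, and the aldehyde group stays on C7. Good, the bookkeeping closes.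

Now the saddle point. The reacting atoms form a ring of six atoms there. The diene is s-cis and the approach is exo. This structure, and the minima on both sides of it, were optimised at B3LYP-D3(BJ)/def2-SVP. Every other level is a single point on those same structures.

How high is the climb to this saddle point? I fix the convention before I take any energy: barriers are counted from the separated molecules; unless something else is named they are given in electronic energy, in the gas phase, at B3LYP-D3(BJ)/def2-SVP. At the geometry's own level I get a barrier of 11.0 kcal/mol in electronic energy above the separated molecules at B3LYP-D3(BJ)/def2-SVP in the gas phase. What does the ring closure give back? The answer is a reaction energy in electronic energy between the separate, relaxed molecules of the two sides at B3LYP-D3(BJ)/def2-SVP in the gas phase that comes to -45.4 kcal/mol.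

Next question: what does another basis set say, with the same functional? The single points yield a barrier of 15.4 kcal/mol in electronic energy above the separated molecules at B3LYP-D3(BJ)/def2-TZVP//B3LYP-D3(BJ)/def2-SVP in the gas phase. As for the shift, in electronic energy in the gas phase, the change from B3LYP-D3(BJ)/def2-SVP to B3LYP-D3(BJ)/def2-TZVP//B3LYP-D3(BJ)/def2-SVP raises the barrier, counted from the separated molecules, by 4.4 kcal/mol. Beside it stands a reaction energy in electronic energy between the separate, relaxed molecules of the two sides at B3LYP-D3(BJ)/def2-TZVP//B3LYP-D3(BJ)/def2-SVP in the gas phase that comes to -37.9 kcal/mol.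

Then the other functional, back on the first basis set. What is the barrier there? I find a barrier of 9.4 kcal/mol in electronic energy above the separated molecules at PBE0-D3(BJ)/def2-SVP//B3LYP-D3(BJ)/def2-SVP in the gas phase. The products come with a reaction energy in electronic energy between the separate, relaxed molecules of the two sides at PBE0-D3(BJ)/def2-SVP//B3LYP-D3(BJ)/def2-SVP in the gas phase that comes to -54.4 kcal/mol. Against the geometry's own level, in electronic energy in the gas phase, the change from B3LYP-D3(BJ)/def2-SVP to PBE0-D3(BJ)/def2-SVP//B3LYP-D3(BJ)/def2-SVP lowers the barrier, counted from the separated molecules, by 1.6 kcal/mol. Outside that comparison, ωB97M-V/def2-TZVP, which benchmarks usually find more accurate, gives this step a barrier of 18.4 kcal/mol and a reaction energy of -47.0 kcal/mol on the same geometries.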